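I start with what is drawn. One partner is `CC[CH:3]=[N+:1]=[N-:7]`. C3 carries an ethyl group and one hydrogen. C3 is double-bonded to N1, which bears the formal positive charge. N1 is double-bonded to the terminal N7, which bears the formal negative charge.

The other partner is `C[C:2]1=[C:6](C)C(=O)OC1=O`. It is a ring of five atoms: two alkene carbons, two carbonyl carbons and one oxygen between the carbonyls. C2 and C6 are the alkene carbons. Each holds a methyl group, and each sits next to a carbonyl carbon.

The product is `CC[C@H:3]1[N:1]=[N:7][C@@:6]2(C)C(=O)OC(=O)[C@@:2]12C`. I read off the changes. C3-C2 forms. N7-C6 forms. C3-N1 drops to a single bond. C2-C6 drops to a single bond. N1 and N7 stay double-bonded in the drawing, and I leave that bond alone. The atoms C3, N1, N7, C6 and C2 now make a new ring, fused to the anhydride ring along C2-C6. C2 and C6 each end up with four carbon or nitrogen neighbours and no hydrogen.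

My questions are these. Where on the path does the transition state lie? How high is it? Does the path run in one stage or in several? How far has each new bond come at the points I look at?

I need conventions before any value. For the bonds, bond orders are Wiberg bond orders in the IAO basis. For the energies, unless something else is named, an energy here is an electronic energy at B3LYP-D3(BJ)/def2-SVP in the gas phase, and a barrier is counted from the complex of the two partners.

Now I walk the path from the reactant end. I stop where the two ends of the three-atom unit face the two alkene carbons, and I look at both gaps. In the calculation, at 26% of the stretch of the path in which the bonds change the electronic energy at B3LYP-D3(BJ)/def2-SVP in the gas phase is 11.2 kcal/mol above the complex of the two partners, with C3-C2 at 2.40 Å (bond order 0.18), N7-C6 at 2.44 Å (0.14).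

Next I want the top. On its location, the transition state lies at 43% of the stretch of the path in which the bonds change. As a verdict, judged by how far the bond changes have come, the transition state is early. The computed height of the climb is a barrier of 13.9 kcal/mol in electronic energy above the complex of the two partners at B3LYP-D3(BJ)/def2-SVP in the gas phase. A single-point energy on the same geometry gives a barrier of 15.5 kcal/mol in electronic energy above the complex of the two partners at ωB97M-V/def2-TZVP//B3LYP-D3(BJ)/def2-SVP in the gas phase.

Then the question of stages. Here along the path the bonds change in one stage. For each new bond I ask where its midpoint falls. On the carbon side, C3-C2 reaches half of its change at 50% of the stretch of the path in which the bonds change. On the nitrogen side, N7-C6 reaches half of its change at 59% of that stretch.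

I move on past the top, toward the product end. The things to check are again the two new contacts and the energy against the complex. At my second stop, at 73% of the stretch of the path in which the bonds change the electronic energy at B3LYP-D3(BJ)/def2-SVP in the gas phase is 2.5 kcal/mol above the complex of the two partners, with C3-C2 at 1.80 Å (bond order 0.78), N7-C6 at 1.95 Å (0.61).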